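`C/[N:4]=[C:9](O)/[C:6](O)=[CH:1]\C`

Four atoms carry every change in this step, and at the saddle point these reacting atoms, C1, C6, C9 and N4, form a ring of four. The open-chain reactant `C/[CH:1]=[C:6](O)\[C:9](O)=[N:4]\C` holds them in a row: N4 is doubly bonded to C9, C9 is singly bonded to C6, and C6 is doubly bonded to C1. Each of C9 and C6 bears a hydroxyl group, while N4 and C1 each bear a methyl group. With labels, the step is written `C/[N:4]=[C:9](O)/[C:6](O)=[CH:1]\C>>C[N:4]1[C:9](O)=[C:6](O)[CH:1]1C`. The bond C1-N4 forms and joins the two ends of the chain. C6-C1 drops to a single bond, C9-C6 rises to a double bond, and C9-N4 drops to a single bond. The product `CC1C(O)=C(O)N1C` is thus a ring with one nitrogen and one double bond between the two carbons that carry the hydroxyl groups.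

The saddle point and the minima on both sides of it were optimised at B3LYP-D3(BJ)/def2-SVP, and every other level treated below is a single point on those geometries. Two questions are open. How high is the barrier to this closure at the level of the geometries? And what do the other two levels give for the same stationary points? A convention is needed beforehand: energies are given in electronic energy at B3LYP-D3(BJ)/def2-SVP in the gas phase, unless something else is named, and a barrier is counted from the minimum at the reactant end of the path.

For the climb to the saddle point, on the geometries optimised at B3LYP-D3(BJ)/def2-SVP, the saddle point's and those of the minima on both sides, the barrier in electronic energy above the minimum at the reactant end of the path in the gas phase comes to 57.9 kcal/mol at B3LYP-D3(BJ)/def2-SVP, 58.5 kcal/mol at M06-2X/def2-TZVP and 56.8 kcal/mol at ωB97M-V/def2-TZVP.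

The energy of the closed product against the open chain is a separate matter. The optimisation level yields a 30.9 kcal/mol reaction energy in electronic energy between the minima at the two ends of the path at B3LYP-D3(BJ)/def2-SVP in the gas phase. Next in order stands a 27.7 kcal/mol reaction energy in electronic energy between the minima at the two ends of the path at M06-2X/def2-TZVP//B3LYP-D3(BJ)/def2-SVP in the gas phase. The third level returns a 27.3 kcal/mol reaction energy in electronic energy between the minima at the two ends of the path at ωB97M-V/def2-TZVP//B3LYP-D3(BJ)/def2-SVP in the gas phase.

There remains the shift of the barrier against the level of the geometries, which this case documents for one level: set against B3LYP-D3(BJ)/def2-SVP, M06-2X/def2-TZVP//B3LYP-D3(BJ)/def2-SVP moves the barrier, counted from the minimum at the reactant end of the path, by 0.7 kcal/mol, which counts as about the same, both in electronic energy in the gas phase.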